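The forecaster could see the structures, the bonds that change, the level, the medium and what was asked. It could see no number of the calculation: no energy, no distance, no bond order. The step as drawn, with labels on the reacting atoms, is `C/[CH:2]=[CH:8]\[CH:9]=[CH2:4].N#Cc1cccc([CH:7]=[O:3])c1>>C[C@H:2]1[CH:8]=[CH:9][CH2:4][O:3][C@@H:7]1c1cccc(C#N)c1`.

The step drawn here, read from left to right, is a hetero-Diels-Alder reaction of a diene with a heterodienophile.

Partner A is `[CH2:4]=[CH:9]/[CH:8]=[CH:2]\C`, which bears C2, C4, C8 and C9, and partner B is `N#Cc1cccc([CH:7]=[O:3])c1`, which bears O3 and C7.

What do the drawn structures demand? C2 carries the methyl group, and C7 carries the aryl ring with its cyano group. C4 is the methylene end of the diene. The new bonds C2-C7 and C4-O3 close a ring of six atoms: C2, C8, C9, C4, O3 and C7. C2-C8 drops to a single bond, C9-C4 drops to a single bond, C7-O3 drops to a single bond, and C8-C9 rises to a double bond.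

How high should the climb be? The forecaster reasoned that the cyano group would lower the lowest unoccupied orbital of the aldehyde. That should bring the barrier down somewhat compared with a plain benzaldehyde. The methyl group on C2 should raise the occupied orbital of the diene slightly. The forecaster reasoned that a carbonyl partner with no Lewis acid would still resist the addition. The forecaster concluded with one figure for the barrier in electronic energy.

What should the saddle point look like? The forecaster expected the two new bonds to form in one event, with the carbon-carbon bond running clearly ahead. The carbonyl carbon should be the electrophilic end, and the forecaster took the diene carbon with the methyl group for the nucleophilic one, probably mistakenly, since in such a diene that is usually the methylene end, C4. The forecaster expected the carbon-carbon bond to be fairly advanced at the saddle point. The oxygen was thought to close the ring only late, since it would have to give up lone-pair character to a weakly electrophilic methylene. The forecaster pictured the carbon-oxygen bond as lagging behind. The forecaster concluded with a distance for each of the two bonds. The whole saddle point should then count as early, since the oxygen end would trail and the ring would be only partly closed.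

What does the calculation make of the energies? Unless the sentence names something else, read every energy as electronic energy at ωB97M-V/def2-TZVP on geometries from B3LYP-D3(BJ)/def2-SVP in the gas phase and every barrier as measured from the separated molecules. Start at the two ends of the step, where the calculation arrives at a -25.8 kcal/mol reaction energy at ωB97M-V/def2-TZVP//B3LYP-D3(BJ)/def2-SVP in the gas phase, in electronic energy, between the separate, relaxed molecules of the two sides. For the climb itself, in the calculation, with the saddle point and the minima on both sides kept as optimised at B3LYP-D3(BJ)/def2-SVP, the barrier in electronic energy above the separated molecules in the gas phase comes to 23.0 kcal/mol at B3LYP-D3(BJ)/def2-SVP, 22.2 kcal/mol at B3LYP-D3(BJ)/6-31G(d), 23.3 kcal/mol at PBE0-D3(BJ)/def2-TZVP, 29.8 kcal/mol at ωB97X-D/def2-TZVP and 27.9 kcal/mol at ωB97M-V/def2-TZVP. The blind forecast of 27.0 kcal/mol for the barrier in electronic energy above the separated molecules at ωB97M-V/def2-TZVP//B3LYP-D3(BJ)/def2-SVP in the gas phase lies 0.9 kcal/mol under the calculated value and counts as a hit.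

How long are the two new bonds at the saddle point? For the carbon-carbon bond, the optimised structure has a C2-C7 distance of 2.09 Å at the transition state, set against a C2-C7 distance of 1.54 Å at the product end of the path. The blind forecast of 2.10 Å for C2-C7 at the transition state is 0.01 Å longer than the calculated value and counts as a hit. The carbon-oxygen bond comes next in the same structure, with a C4-O3 distance of 1.96 Å, set against a C4-O3 distance of 1.42 Å at the product end of the path. The blind forecast of 2.60 Å for C4-O3 at the transition state is 0.64 Å longer than the calculated value.

Which orbital pair stands closest across the two partners, and does charge pass between them? The gap from the HOMO of partner B to the LUMO of partner A at B3LYP-D3(BJ)/def2-SVP, 6.9 eV, is larger than the gap from the HOMO of partner A to the LUMO of partner B at B3LYP-D3(BJ)/def2-SVP, 3.7 eV. By bond order is meant the Wiberg bond order in the IAO basis, by charge the IAO charge, at B3LYP-D3(BJ)/def2-SVP. Partner A has given up 0.23 e of charge at the transition state, and partner B has taken up 0.23 e of charge at the transition state.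

How far have the bonds come at the saddle point? The two forming bonds show C2-C7 with a bond order of 0.45 at the transition state and C4-O3 with a bond order of 0.42. Along the diene chain the structure has C8-C9 with a bond order of 1.48, C2-C8 with a bond order of 1.34 and C9-C4 with a bond order of 1.40. The carbonyl unit has C7-O3 with a bond order of 1.39. C2-C7 stands at 45% of its change in bond order, and C4-O3 stands at 43% of its change in bond order. The two forming bonds reach a synchronicity of 0.98 at the transition state. The blind forecast that the carbon-carbon bond would run clearly ahead does not hold: the two bonds are nearly level. Along the path C2-C7 and C4-O3 change together, and along the path the bonds change in one stage. On the position of the saddle point along the path, the blind forecast that the transition state would be early does not hold: the saddle point is central.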